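A: Start from the drawn reactant, `Fc1cc(F)cc([C:8]([CH2:1][O:2][CH:9]=[CH2:6])=[CH2:3])c1`. C8 carries the difluorophenyl ring, the methylene C3 by a double bond, and the methylene C1 by a single bond. C1 is bonded to O2, and O2 sits on the vinyl carbon C9, whose double bond ends at the methylene C6.

B: And the product, `Fc1cc(F)cc([C:8](=[CH2:1])[CH2:3][CH2:6][CH:9]=[O:2])c1`?

A: There C9 and O2 make up an aldehyde group at the end of a chain through C6 and C3 to C8. The aryl ring stays on C8 throughout.

B: Which bonds have to change, then?

A: C6-C3 forms and O2-C1 breaks. C9-O2 rises to a double bond, and so does C1-C8. C6-C9 drops to a single bond, and so does C8-C3.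

B: What shape does the saddle point take?

A: In the optimised saddle point the reacting atoms form a ring of six atoms, a boat. That geometry, and the minima on both sides of it, were found at B3LYP-D3(BJ)/def2-SVP.

B: How high is the barrier there, and how does the number differ once other levels are applied as single points on those geometries?

A: The convention comes before any number: barriers are counted from the reactant at its lowest located minimum; unless something else is named they are given in electronic energy, in the gas phase, at B3LYP-D3(BJ)/def2-SVP. The geometry's own level yields a 30.6 kcal/mol barrier in electronic energy above the reactant at its lowest located minimum at B3LYP-D3(BJ)/def2-SVP in the gas phase. For the step as a whole it gives a -17.8 kcal/mol reaction energy in electronic energy between the separate, relaxed molecules of the two sides at B3LYP-D3(BJ)/def2-SVP in the gas phase.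

B: Take the level closest in name next.

A: That single point yields a 31.2 kcal/mol barrier in electronic energy above the reactant at its lowest located minimum at B3LYP/6-31G(d)//B3LYP-D3(BJ)/def2-SVP in the gas phase. As for the shift, going from B3LYP-D3(BJ)/def2-SVP to B3LYP/6-31G(d)//B3LYP-D3(BJ)/def2-SVP, in electronic energy in the gas phase, moves the barrier, counted from the reactant at its lowest located minimum, by 0.6 kcal/mol, which counts as about the same.

B: And the next one?

A: The calculation finds a 36.0 kcal/mol barrier in electronic energy above the reactant at its lowest located minimum at M06-2X/6-311+G(d,p)//B3LYP-D3(BJ)/def2-SVP in the gas phase. Against the geometry's own level, going from B3LYP-D3(BJ)/def2-SVP to M06-2X/6-311+G(d,p)//B3LYP-D3(BJ)/def2-SVP, in electronic energy in the gas phase, raises the barrier, counted from the reactant at its lowest located minimum, by 5.4 kcal/mol.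

B: Then the two that share a name and differ in basis set.

A: With the first of them, going from B3LYP-D3(BJ)/def2-SVP to ωB97X-D/def2-SVP//B3LYP-D3(BJ)/def2-SVP, in electronic energy in the gas phase, raises the barrier, counted from the reactant at its lowest located minimum, by 6.6 kcal/mol. With the second, going from B3LYP-D3(BJ)/def2-SVP to ωB97X-D/def2-TZVP//B3LYP-D3(BJ)/def2-SVP, in electronic energy in the gas phase, raises the barrier, counted from the reactant at its lowest located minimum, by 5.0 kcal/mol.

B: What remains?

A: One level, which yields a 35.5 kcal/mol barrier in electronic energy above the reactant at its lowest located minimum at ωB97M-V/def2-TZVP//B3LYP-D3(BJ)/def2-SVP in the gas phase. Here going from B3LYP-D3(BJ)/def2-SVP to ωB97M-V/def2-TZVP//B3LYP-D3(BJ)/def2-SVP, in electronic energy in the gas phase, raises the barrier, counted from the reactant at its lowest located minimum, by 4.9 kcal/mol.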